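`FC(F)(F)[C:5]#[N+:2][O-:3].C1CC1[C:8]#[CH:1]>>FC(F)(F)[c:5]1[n:2][o:3][c:8](C2CC2)[cH:1]1`

`Fc1ccc([C:5]#[N+:2][O-:3])cc1.C1CC1[C:8]#[CH:1]>>Fc1ccc(-[c:5]2[n:2][o:3][c:8](C3CC3)[cH:1]2)cc1`

Each of the two reactions drawn here, read from left to right, is a 1,3-dipolar cycloaddition of a nitrile oxide to an alkyne.

Both reactions share the alkyne partner, ethynylcyclopropane: a terminal alkyne whose carbon C8 carries the three-membered cyclopropyl ring and whose carbon C1 carries a hydrogen. Both also share the reacting chain of the other partner, C5, N2 and O3, drawn with a triple bond C5-N2, a positive charge on N2 and a negative charge on O3. Two bonds form, the same two in each reaction: C5-C1 joins the carbon end of the nitrile oxide to the terminal alkyne carbon, and O3-C8 joins its oxygen to the alkyne carbon bearing the cyclopropyl ring. No bond breaks as drawn. C5-N2 and C1-C8, both triple in the reactants, stand as ring bonds in the product. The two reactions differ in one group, the one on C5. In the trifluoromethyl member, C5 is bonded to a carbon carrying three fluorine atoms; in the 4-fluorophenyl member, C5 is bonded to a benzene ring with a fluorine atom at the para position. This group sits directly on an atom of a forming bond, C5-C1. Each product is an isoxazole, a ring of five atoms, C5, N2, O3, C8 and C1, with O3 and N2 adjacent; the group stands on C5, the cyclopropyl ring on C8, and C1 keeps its hydrogen.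

At 1.0 kcal/mol or less a gap counts as too close to call; the kind of energy and the level stay the same throughout: electronic energy, at B3LYP-D3(BJ)/def2-SVP; for either member a barrier is the height above the separated molecules; the energies in both media rest on the geometries optimised in the gas phase.

In the gas phase, the trifluoromethyl member has a barrier of 7.2 kcal/mol and the 4-fluorophenyl member one of 10.6 kcal/mol: the two lie 3.4 kcal/mol apart, and the trifluoromethyl member has the lower barrier.

In a conductor-like polarizable continuum model of toluene the calculation gives 8.2 kcal/mol for the trifluoromethyl member and 11.5 kcal/mol for the 4-fluorophenyl member: the two lie 3.3 kcal/mol apart, and the trifluoromethyl member has the lower barrier.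

With the change of medium the trifluoromethyl member's barrier moves by +1.0 kcal/mol and the 4-fluorophenyl member's by +0.9 kcal/mol; the gap between the two, counted as the 4-fluorophenyl member's barrier less the trifluoromethyl member's, changes from +3.4 kcal/mol to +3.3 kcal/mol, by 0.1 kcal/mol.

Over 342 counted pairs, made of 234 reactions of this class, the same change of medium moves a barrier by 1.1 kcal/mol in the median and a pair's gap by 0.2 kcal/mol, sizes without sign; eight of ten gaps move by 0.5 kcal/mol or less; taken over the 180 pairs whose gap is called in the gas phase: the same order in the conductor-like model of toluene in 162, the other order in none, too close to call in 18; this pair is one of those counted.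

When a further pair of the class is taken up, the estimate of the gap in the conductor-like model of toluene is the gap in the gas phase, to within 0.5 kcal/mol in eight cases of ten; the barriers themselves move at least twice as far: 1.1 kcal/mol in the median against 0.2 kcal/mol; the 0.5 kcal/mol comes from the spread of the gaps' moves and says nothing of the error of the continuum model.

With 0.1 kcal/mol, the move of this pair's gap lies within the allowance of 0.5 kcal/mol; the trifluoromethyl member has the lower barrier in the gas phase and in the conductor-like model of toluene alike: the order holds.

How often such an estimate holds was counted on some computed cases of the class; for further cases it may hold less often.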